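Bonds to keep straight in `C[NH:9]/[N:8]=[C:3](/N)[CH:1]=O>>C[NH:9][CH:1]=O.N[C:3]#[N:8]`: N9-C1 forms, C3-C1 breaks, N9-N8 breaks. So two bonds break and one forms, all in the same step. The C3-N8 bond is drawn double in the reactant and triple in the product.

Reading the drawn structures: C1 is the carbon of the aldehyde group and sits on C3, which also carries an amino group. N9 bears the methyl group and sits on N8. In the products, C1 sits on N9, while C3 keeps its amino group and stays bound to N8.

At the saddle point the reacting atoms form a ring of four atoms: N9, N8, C3 and C1. The geometry comes from B3LYP-D3(BJ)/def2-SVP in the gas phase. The saddle point and the minima on both sides were optimised there, and every other level in these notes is a single point on those structures.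

Open questions for later me: how high is the saddle point above the reactant end of the path? How far does that number differ from level to level, with the same basis set and then with another functional and another basis set? And how far does the energy between the two ends of the path differ?

Convention for these notes: energies are given in electronic energy at B3LYP-D3(BJ)/def2-SVP in the gas phase, unless something else is named, and a barrier is counted from the minimum at the reactant end of the path.

Shifts come ahead of barriers here. Start with the level that keeps the basis set of the geometry's own level. By the calculation, in electronic energy in the gas phase, the change from B3LYP-D3(BJ)/def2-SVP to B3LYP/def2-SVP//B3LYP-D3(BJ)/def2-SVP moves the barrier, counted from the minimum at the reactant end of the path, by 0.7 kcal/mol, which counts as about the same. Now the level that changes both functional and basis set. In electronic energy in the gas phase, the change from B3LYP-D3(BJ)/def2-SVP to M06-2X/def2-TZVP//B3LYP-D3(BJ)/def2-SVP raises the barrier, counted from the minimum at the reactant end of the path, by 4.1 kcal/mol.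

Then the barriers themselves, the geometry's own level at the head and the other two in the same order. Keeping the structures of the saddle point and of the minima on both sides as B3LYP-D3(BJ)/def2-SVP gave them, the barrier in electronic energy above the minimum at the reactant end of the path in the gas phase is 49.3 kcal/mol at B3LYP-D3(BJ)/def2-SVP, 50.0 kcal/mol at B3LYP/def2-SVP and 53.4 kcal/mol at M06-2X/def2-TZVP.

Final question: the two ends of the path, levels in that same order. The calculation gives a reaction energy in electronic energy between the minima at the two ends of the path at B3LYP-D3(BJ)/def2-SVP in the gas phase that comes to -32.7 kcal/mol. Next to it goes a reaction energy in electronic energy between the minima at the two ends of the path at B3LYP/def2-SVP//B3LYP-D3(BJ)/def2-SVP in the gas phase that comes to -33.4 kcal/mol. The entry to close on is a reaction energy in electronic energy between the minima at the two ends of the path at M06-2X/def2-TZVP//B3LYP-D3(BJ)/def2-SVP in the gas phase that comes to -36.7 kcal/mol.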